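Two bonds have to be made in `CO[c:8]1[cH:9][cH:1][cH:5]c(=O)[o:3]1.CS[C:2]#[CH:6]>>CO[C@:8]12[CH:9]=[CH:1][C@H:5](C(=O)[O:3]1)[C:2](SC)=[CH:6]2`: C5-C2 and C8-C6. As drawn, from left to right, this step is a Diels-Alder reaction of a 2-pyrone with an alkyne. The pyrone `CO[c:8]1[cH:9][cH:1][cH:5]c(=O)[o:3]1` is a six-membered ring of C8, C9, C1, C5, an unlabelled carbonyl carbon and the ring oxygen O3. C8 is bonded to O3 and bears a methoxy group, C9 and C1 each bear one hydrogen, and C5, which also bears one hydrogen, is joined to the carbonyl carbon. The four carbons C8, C9, C1 and C5 make up the diene, and its two ends, C8 and C5, are the atoms that take up the new bonds. The alkyne `[CH:6]#[C:2]SC` is terminal: C2 bears a methylthio group and C6 bears a hydrogen. The new bonds join the sulfur-bearing carbon C2 to C5, the neighbour of the carbonyl carbon, and the hydrogen-bearing carbon C6 to C8, the carbon with the methoxy group and O3. No bond breaks as drawn. Within the diene, C5-C1 and C9-C8 each drop to a single bond, and C1-C9 rises to a double bond. C2-C6 drops from a triple to a double bond. In the product `CO[C@:8]12[CH:9]=[CH:1][C@H:5](C(=O)[O:3]1)[C:2](SC)=[CH:6]2`, C8 and C5 are bridgehead atoms joined by three two-atom bridges: C9 and C1 with their double bond, C6 and C2 with theirs, and O3 with the carbonyl carbon as a lactone link. Counted from the separated molecules: electronic energies, gas phase, geometries from B3LYP-D3(BJ)/def2-SVP throughout. Between B3LYP-D3(BJ)/def2-SVP and ωB97M-V/def2-TZVP this step's barrier moves by +3.9 kcal/mol: from 18.1 kcal/mol to 22.0 kcal/mol. In its class, 163 steps computed alike, the same change comes to +4.7 kcal/mol in the median and to between +4.0 kcal/mol and +7.1 kcal/mol in eight of ten: this step lies under the lower end of that span. A next step of this class computed alike: its barrier at B3LYP-D3(BJ)/def2-SVP plus the class's median, give or take 2.4 kcal/mol, is what to expect at ωB97M-V/def2-TZVP: it held in eight of ten or more of these steps. On this step itself 18.1 kcal/mol with the median added gives 22.8 kcal/mol, 0.8 kcal/mol from the 22.0 kcal/mol at ωB97M-V/def2-TZVP: within that allowance; that allowance is the span's longer side: a step can lie beyond the nearer end of the span and within the allowance; taken as it is, the barrier at B3LYP-D3(BJ)/def2-SVP misses that at ωB97M-V/def2-TZVP by 3.9 kcal/mol; this step is one of the 163 steps counted.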